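`C1CC1[C:6]#[N+:7][O-:4].CN(C)/[CH:5]=[CH:1]/C#N`

Question: for the addition of a cyclopropyl nitrile oxide to a dimethylamino-substituted acrylonitrile, how high is the barrier, how long are the two forming bonds at the saddle point, and where on the path does that saddle point lie?

On seeing the structures, the forecaster thought of a dipolar addition across a polarised double bond. The forecaster reasoned, mistakenly, that the dimethylamino group should make C5 the nucleophilic carbon of the alkene, while the cyano group should leave C1 the poorer one; in fact these groups make C1 the nucleophilic carbon and C5 the electron-poor one. In the forecaster's view C6 was the electrophilic end of the dipole, so the contact of C6 with C5 was expected to be tight at the transition state. The contact of O4 with C1 was expected to remain at a much greater distance. The forecaster argued that the amino group should push up the occupied frontier orbital of the alkene, so that the electronic part of the barrier would be small. It reasoned that the cost of bringing two molecules into one would make up the rest of the free-energy barrier. The forecaster concluded that an uneven closure with an exothermic ring formation should place the transition state early.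

Now the structures themselves. To fix the names, partner A is `[O-:4][N+:7]#[C:6]C1CC1`, which bears O4, C6 and N7, and partner B is `CN(C)/[CH:5]=[CH:1]/C#N`, which bears C1 and C5. The labelled reaction is `C1CC1[C:6]#[N+:7][O-:4].CN(C)/[CH:5]=[CH:1]/C#N>>CN(C)[C@@H:5]1[C:6](C2CC2)=[N:7][O:4][C@H:1]1C#N`. As drawn, C6-C5 forms and O4-C1 forms, and the product `CN(C)[C@@H:5]1[C:6](C2CC2)=[N:7][O:4][C@H:1]1C#N` holds a ring of five atoms made of C1, C5, C6, N7 and O4. The dimethylamino group stands on C5, the cyano group on C1 and the cyclopropyl group on C6.

Geometry comes next. The optimised saddle point has C6-C5 at 2.03 Å at the transition state. On this carbon-carbon distance, the forecast of 2.05 Å for C6-C5 was 0.02 Å too long, which counts as a hit. The other new bond appears in the same structure as O4-C1 at 2.25 Å. The forecast of 2.65 Å for O4-C1 was 0.40 Å too long.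

How far have the bonds come? A word on definitions: bond orders are Wiberg bond orders in the IAO basis and charges are IAO charges, at B3LYP-D3(BJ)/def2-SVP. In the calculation, C6-C5 stands at 42% of its change in bond order at the transition state, and O4-C1 stands at 26% of its change in bond order. For the pair as a whole, on average the two forming bonds stand at 34% of their change in bond order. As to the place of the saddle point on the path, the blind forecast that the transition state would be early holds: the saddle point is early.

The remaining part of the question is the height of the barrier. The convention is stated once: what follows is free energy (harmonic, 1 atm) at ωB97M-V/def2-TZVP on geometries from B3LYP-D3(BJ)/def2-SVP in the gas phase wherever nothing else is named, with each barrier counted from the separated molecules. Computed for this step is a barrier in free energy (harmonic, 1 atm) above the separated molecules at ωB97M-V/def2-TZVP//B3LYP-D3(BJ)/def2-SVP in the gas phase that comes to 35.4 kcal/mol. Against that number, the blind forecast of 17.0 kcal/mol for the barrier in free energy (harmonic, 1 atm) above the separated molecules at ωB97M-V/def2-TZVP//B3LYP-D3(BJ)/def2-SVP in the gas phase was 18.4 kcal/mol too low.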